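How high is the barrier of the step `C[C:6](C)=[C:1]=O.CC(C)[C:2](C)=[C:9]=O>>CC(C)[C@:2]1(C)[C:1](=O)[C:6](C)(C)[C:9]1=O`, and from what is that number counted?

C6 carries two methyl groups and a double bond to C1, which bears an oxygen. C2 carries a methyl group, an isopropyl group and a double bond to C9, which bears the other oxygen. The bonds C6-C9 and C1-C2 form, while C6-C1 and C2-C9 each drop to a single bond. The product holds a four-membered ring with two carbonyl groups.

The step drawn here, read from left to right, is a [2+2] cycloaddition of two ketenes to a cyclobutane-1,3-dione.

The forecaster pictured the two ketenes meeting in a crossed arrangement, with one terminus attacking the central carbon of the other. It expected both partners to pay for this by bending and by pyramidalizing at C6 and C2. It reasoned that the alkyl groups on these atoms would help bond formation, but it thought that the same groups would get in the way at the transition state. The forecaster expected the exchange of cumulated double bonds for new single bonds to pay off strongly, but it reasoned that the small, heavily substituted ring would eat into that gain.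

Barriers are counted from the separated molecules; unless something else is named they are given in electronic energy, in the gas phase, at ωB97M-V/def2-TZVP//B3LYP-D3(BJ)/def2-SVP. The calculation finds a 19.4 kcal/mol barrier in electronic energy above the separated molecules at ωB97M-V/def2-TZVP//B3LYP-D3(BJ)/def2-SVP in the gas phase. The blind forecast of 30.0 kcal/mol for the barrier in electronic energy above the separated molecules at ωB97M-V/def2-TZVP//B3LYP-D3(BJ)/def2-SVP in the gas phase was 10.6 kcal/mol too high.

A second starting point for the same saddle point gives a 23.3 kcal/mol barrier in electronic energy above the complex of the two partners at ωB97M-V/def2-TZVP//B3LYP-D3(BJ)/def2-SVP in the gas phase. Counted from the complex of the two partners the barrier in electronic energy at B3LYP-D3(BJ)/def2-SVP in the gas phase is 5.9 kcal/mol higher than counted from the separated molecules. One caution: in a basis of this size each partner borrows the other's basis functions once the two are close, which lowers the complex and the transition state by a few kcal/mol against the separated molecules (basis-set superposition).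

The next thing to vary is the method applied to the fixed geometries. On the geometries optimised at B3LYP-D3(BJ)/def2-SVP, the saddle point's and those of the minima on both sides, the barrier in electronic energy above the separated molecules in the gas phase comes to 15.5 kcal/mol at B3LYP-D3(BJ)/def2-SVP, 17.4 kcal/mol at M06-2X/6-31G(d), 19.0 kcal/mol at ωB97X-D/6-311+G(d,p), 17.6 kcal/mol at ωB97X-D/def2-SVP and 19.4 kcal/mol at ωB97M-V/def2-TZVP. Each method can also be set against the one that made the geometries. Going from B3LYP-D3(BJ)/def2-SVP to M06-2X/6-31G(d)//B3LYP-D3(BJ)/def2-SVP, in electronic energy in the gas phase, raises the barrier, counted from the separated molecules, by 1.9 kcal/mol. Going from B3LYP-D3(BJ)/def2-SVP to ωB97X-D/def2-SVP//B3LYP-D3(BJ)/def2-SVP, in electronic energy in the gas phase, raises the barrier, counted from the separated molecules, by 2.1 kcal/mol. Going from B3LYP-D3(BJ)/def2-SVP to ωB97X-D/6-311+G(d,p)//B3LYP-D3(BJ)/def2-SVP, in electronic energy in the gas phase, raises the barrier, counted from the separated molecules, by 3.5 kcal/mol.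

The last variation is the surrounding medium, treated as a continuum. Going from the gas phase to a conductor-like polarizable continuum model of acetonitrile at B3LYP-D3(BJ)/def2-SVP, in electronic energy, lowers the barrier, counted from the separated molecules, by 5.1 kcal/mol; going from the gas phase to the SMD (solvation model based on density) continuum model of acetonitrile at B3LYP-D3(BJ)/def2-SVP, in electronic energy, lowers the barrier, counted from the separated molecules, by 4.4 kcal/mol. Going from the gas phase to a conductor-like polarizable continuum model of toluene at B3LYP-D3(BJ)/def2-SVP, in electronic energy, lowers the barrier, counted from the separated molecules, by 2.6 kcal/mol; going from the gas phase to the SMD (solvation model based on density) continuum model of toluene at B3LYP-D3(BJ)/def2-SVP, in electronic energy, moves the barrier, counted from the separated molecules, by 0.9 kcal/mol, which counts as about the same.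

The path ends at the ring product. Its balance comes out as a reaction energy in electronic energy between the minima at the two ends of the path at ωB97M-V/def2-TZVP//B3LYP-D3(BJ)/def2-SVP in the gas phase that comes to -30.1 kcal/mol. The geometry's own method has a reaction energy in electronic energy between the minima at the two ends of the path at B3LYP-D3(BJ)/def2-SVP in the gas phase that comes to -27.8 kcal/mol. The balance of the whole step stands as a reaction energy in electronic energy between the separate, relaxed molecules of the two sides at ωB97M-V/def2-TZVP//B3LYP-D3(BJ)/def2-SVP in the gas phase that comes to -34.0 kcal/mol. The blind forecast of -20.0 kcal/mol for the reaction energy in electronic energy between the separate, relaxed molecules of the two sides at ωB97M-V/def2-TZVP//B3LYP-D3(BJ)/def2-SVP in the gas phase was 14.0 kcal/mol too high.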